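Which carbon of `Br/[CH:9]=[CH:8]/[CH:5]=[CH2:3]` ends up bonded to which carbon of `O=C/[CH:1]=[CH:6]/Cl`, and does the endo or the exo path carry the lowest barrier?

Start with what the drawings settle. The diene has a methylene end, C3, and a bromine-bearing end, C9, with C5 and C8 between them. The partner has two alkene carbons: C1 carries the aldehyde group and C6 carries the chlorine. Whatever the pairing, a ring of six carbons closes, C5-C8 rises to a double bond, and C3-C5, C8-C9 and C1-C6 each drop to a single bond.

The fork lies in the two new bonds. On the ortho paths C3-C6 and C9-C1 form, and the carbons bearing the bromine and the aldehyde group end up as neighbours, as in `Br/[CH:9]=[CH:8]/[CH:5]=[CH2:3].O=C/[CH:1]=[CH:6]/Cl>>O=C[C@@H:1]1[C@H:9](Br)[CH:8]=[CH:5][CH2:3][C@H:6]1Cl`. On the meta paths C3-C1 and C9-C6 form, as in `Br/[CH:9]=[CH:8]/[CH:5]=[CH2:3].O=C/[CH:1]=[CH:6]/Cl>>O=C[C@H:1]1[CH2:3][CH:5]=[CH:8][C@H:9](Br)[C@@H:6]1Cl`. Each pairing comes under two names, endo and exo: four paths from the same two molecules.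

Three things have to be known here. How far apart are the reacting carbons at each transition state? How high is each barrier? And do the two new bonds form evenly?

All four transition states hold a ring of six reacting atoms and have the aldehyde carbonyl group s-cis to the reacting C1-C6 double bond. Distances say where the atoms stand; how far the bonds have come needs a second measure. Bond orders are Wiberg bond orders in the IAO basis, at B3LYP-D3(BJ)/def2-SVP.

The endo ortho path has lengths of 2.05 Å for C3-C6 and 2.51 Å for C9-C1 at the transition state of the endo ortho path, and the two forming bonds have made 34% of their change in bond order on average. Does the exo meta path, with its other pairing, look any different? It has lengths of 2.36 Å for C3-C1 and 2.13 Å for C9-C6 at the transition state of the exo meta path, and the two forming bonds have made 36% of their change in bond order on average. The exo ortho path returns to the ortho pairing and has lengths of 2.05 Å for C3-C6 and 2.51 Å for C9-C1 at the transition state of the exo ortho path, and the two forming bonds have made 35% of their change in bond order on average. The endo meta path has lengths of 2.32 Å for C3-C1 and 2.16 Å for C9-C6 at the transition state of the endo meta path, and the two forming bonds have made 35% of their change in bond order on average. Where do these structures stand along the way? In the calculation, the transition state is early in all four paths.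

Now the question of height, and first the terms in which it is answered: the level is ωB97M-V/def2-TZVP//B3LYP-D3(BJ)/def2-SVP in the gas phase and the energies are given in electronic energy, unless something else is named; a barrier is counted from the separated molecules. The calculation ranks the four transition states in rising order of the barrier in electronic energy above the separated molecules at ωB97M-V/def2-TZVP//B3LYP-D3(BJ)/def2-SVP in the gas phase: the endo ortho path, 17.2 kcal/mol; the endo meta path, 18.3 kcal/mol, and the exo ortho path, 18.4 kcal/mol, and the exo meta path, 18.6 kcal/mol, about the same. Can any pair be separated? The endo ortho path is favoured over the endo meta path, of the paths computed, and the barrier in electronic energy above the separated molecules at ωB97M-V/def2-TZVP//B3LYP-D3(BJ)/def2-SVP in the gas phase of the endo meta path lies 1.1 kcal/mol above that of the endo ortho path. Within the ortho pairing, the barrier in electronic energy above the separated molecules at ωB97M-V/def2-TZVP//B3LYP-D3(BJ)/def2-SVP in the gas phase of the exo ortho path lies 1.2 kcal/mol above that of the endo ortho path. The whole series spans a range of 1.4 kcal/mol between the lowest and the highest value of the barrier in electronic energy above the separated molecules at ωB97M-V/def2-TZVP//B3LYP-D3(BJ)/def2-SVP in the gas phase in the series.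

What of the products, each a ring of six carbons? The endo ortho path comes to a reaction energy of -47.4 kcal/mol in electronic energy between the separate, relaxed molecules of the two sides at ωB97M-V/def2-TZVP//B3LYP-D3(BJ)/def2-SVP in the gas phase on the endo ortho path. The exo meta path shows a reaction energy of -46.1 kcal/mol in electronic energy between the separate, relaxed molecules of the two sides at ωB97M-V/def2-TZVP//B3LYP-D3(BJ)/def2-SVP in the gas phase on the exo meta path. The exo ortho path has a reaction energy of -47.0 kcal/mol in electronic energy between the separate, relaxed molecules of the two sides at ωB97M-V/def2-TZVP//B3LYP-D3(BJ)/def2-SVP in the gas phase on the exo ortho path. The endo meta path has a reaction energy of -46.0 kcal/mol in electronic energy between the separate, relaxed molecules of the two sides at ωB97M-V/def2-TZVP//B3LYP-D3(BJ)/def2-SVP in the gas phase on the endo meta path.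

That leaves the third question, how evenly the new bonds form. On the ortho pairing, which of the two has come further? At the transition state of the endo ortho path, C3-C6 is further along than C9-C1, and C3-C6 is further along than C9-C1 at the transition state of the exo ortho path. On the meta pairing, the distances can be set side by side: C9-C6 at the transition state of the exo meta path, 2.13 Å, is shorter than C3-C1, 2.36 Å, and C9-C6 at the transition state of the endo meta path, 2.16 Å, is shorter than C3-C1, 2.32 Å. Does the synchronicity separate the two pairings? The calculation places the paths in rising order of the synchronicity at the transition state: the endo ortho path, 0.63; the exo ortho path, 0.69; the endo meta path, 0.86, and the exo meta path, 0.86, about the same.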